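`[CH2:8]=[O+:7][O-:3].Fc1ccccc1C[OH:9]>>Fc1ccccc1C[O:9][CH2:8][O:7][OH:3]`

`[CH2:8]=[O+:7][O-:3].COC(C[OH:9])OC>>COC(C[O:9][CH2:8][O:7][OH:3])OC`

The two reactions shown share their class: either one, taken from left to right as drawn, is an addition of the O-H bond of a single water or alcohol molecule across a carbonyl oxide, computed in the gas phase.

In both the 2-fluorophenyl member and the dimethoxymethyl member, the left-hand side holds the same carbonyl oxide, with C8 doubly bonded to O7, which carries the positive formal charge, and O7 singly bonded to O3, which carries the negative one. Beside it stands an alcohol whose hydroxyl group consists of O9 and H9. The right-hand side of each reaction is one neutral molecule, with an open chain in which O9, C8, O7, O3 and H9 stand in that sequence. Two bonds form, C8-O9 and O3-H9. O9-H9 breaks, and C8-O7 drops to a single bond. The one group that is changed is the substituent on the alcohol's methylene carbon. In the 2-fluorophenyl member it is a benzene ring with fluorine on the ring carbon adjacent to the point of attachment; in the dimethoxymethyl member it is a carbon bearing two methoxy groups and one hydrogen. On the left-hand side this group stands on the methylene carbon bonded to O9, next to an atom whose bonds change. On the right-hand side it stands there too.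

Neither the level nor the medium changes: each number is a reaction energy at B3LYP-D3(BJ)/def2-SVP in the gas phase; the structures of reactants and products were optimised once, at B3LYP-D3(BJ)/def2-SVP, and their harmonic frequencies come from that level too; both reaction energies are defined alike: the difference between the separate, relaxed molecules of the two sides, with the left-hand side subtracted; reaction energies are ranked with their signs, the more negative being the lower, and not ranked at 1.0 kcal/mol or less apart; in the free energies the temperature is 298.15 K and each molecule is an ideal gas at 1 atm; two molecules end as one in both reactions: translation and rotation are given up for vibration, a loss of entropy that the free energy counts and the electronic energy does not.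

In electronic energy the 2-fluorophenyl member shows a reaction energy of -55.8 kcal/mol, the dimethoxymethyl member one of -59.1 kcal/mol: the dimethoxymethyl member is lower in reaction energy by 3.3 kcal/mol.

Taken in free energy, the reaction energy is -40.2 kcal/mol in the 2-fluorophenyl member's case and -42.3 kcal/mol in the dimethoxymethyl member's: the dimethoxymethyl member is lower in reaction energy by 2.1 kcal/mol.

The dimethoxymethyl member's reaction energy less the 2-fluorophenyl member's equals the energy of an exchange on paper, in which the dimethoxymethyl member's reaction runs forwards and the 2-fluorophenyl member's backwards.

On going from electronic energy to free energy the reaction energy of the 2-fluorophenyl member shifts by +15.6 kcal/mol, the one of the dimethoxymethyl member by +16.8 kcal/mol: the difference goes from -3.3 kcal/mol to -2.1 kcal/mol, a change of 1.2 kcal/mol.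

For 156 counted pairs from 119 reactions of the class, signs aside, the median is 15.4 kcal/mol for a reaction energy's shift and 0.6 kcal/mol for a difference's change, and 1.3 kcal/mol bounds the change in eight pairs out of ten; for the 99 pairs that can be ranked in electronic energy, the ranking in free energy is the same in 90, reversed in 1 and too close to call in 8; this pair was itself counted for the class.

Given a further pair from this class, take the difference in free energy to be its value in electronic energy: within 1.3 kcal/mol of that value eight times out of ten; of the 99 ranked pairs the ranking survives in 90; a difference changes by 0.6 kcal/mol in the median, a reaction energy on its own shifts by 15.4 kcal/mol: at least twice as much; agreement between the two settings is counted; the accuracy of the harmonic treatment is a separate matter.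

Carried over unchanged, this pair's difference would be off by 1.2 kcal/mol, within the 1.3 kcal/mol allowed; the dimethoxymethyl member stays the lower member, in electronic energy and in free energy.

How often such an estimate holds was counted on some computed cases of the class; for further cases it may hold less often.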